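The forecaster judged that nothing in these structures would make this step easy. The step as drawn is `O[CH2:6][NH:3][CH3:2].[H]/[N:7]=[N:9]/[H]>>O[CH2:6][CH2:2][NH:3][NH:9][NH2:7]`. Partner A is `[CH3:2][NH:3][CH2:6]O`, which bears H2, C2, N3 and C6, and partner B is `[H]/[N:7]=[N:9]/[H]`, which bears N7 and N9. Partner A is a short chain: the methyl carbon C2 is bonded to N3, and N3 is bonded to C6, which carries the hydroxyl group. Partner B is two nitrogens joined by a double bond, each carrying one hydrogen. The product is a single chain: the hydroxyl group stands on C6, C6 is bonded to C2, C2 to N3, and N3 to a row of N9 and N7. To get there, C2-H2 and C6-N3 break, while N7-H2, N9-N3 and C6-C2 form, and the N9-N7 double bond drops to a single bond. So H2 passes from C2 to N7, C6 passes from N3 to C2, and N3 picks up N9.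

The forecaster reasoned that H2 would have to leave what it mistook for an unactivated alkyl carbon, though C2 is in fact α to the amine nitrogen. It argued that the hydrogen would not be going as a proton to a strong base, since partner B would be pulled into a new bond at its other end at that same moment. The forecaster thought that the double bond of partner B would have to open up to take N3 on N9 and H2 on N7. The forecaster pictured C6 migrating from N3 to C2 in the same event. The hydroxyl group on C6 and the lone pair on N3 should give some help, but that help was expected to count for less than the cost of stretching so many bonds at once. The forecaster concluded that a step this complex should carry a barrier above those of ordinary pericyclic processes. It reasoned that the three new bonds would all have to be largely present before the system could fall to product, so the transition state should lie on the late side. It expected a stretched C6-N3 bond and a forming N7-H2 bond that would be advanced at that point.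

Now for the height of the step, and a word on how it is counted: energies are given in electronic energy at M06-2X/def2-TZVP//B3LYP-D3(BJ)/def2-SVP in the gas phase, unless something else is named, and a barrier is counted from the separated molecules. This reaction has a barrier in electronic energy above the separated molecules at M06-2X/def2-TZVP//B3LYP-D3(BJ)/def2-SVP in the gas phase that comes to 98.9 kcal/mol. The blind forecast of 75.0 kcal/mol for the barrier in electronic energy above the separated molecules at M06-2X/def2-TZVP//B3LYP-D3(BJ)/def2-SVP in the gas phase came out 23.9 kcal/mol too low. Along the route from the separated molecules to the product, the path has a single stage.

The next thing to check is the bond that N3 has to give up. The path starts with a C6-N3 distance of 1.44 Å at the reactant end of the path and reaches a C6-N3 distance of 1.87 Å at the transition state. The forecast of 2.00 Å for C6-N3 came out 0.13 Å too long, which counts as a hit. The new home of the hydrogen is N7. The path ends with an N7-H2 distance of 1.03 Å at the product end of the path, and the transition state has an N7-H2 distance of 1.06 Å at the transition state. The forecast of 1.35 Å for N7-H2 came out 0.29 Å too long. The bond that H2 leaves deserves a look as well. Here the path starts with a C2-H2 distance of 1.10 Å at the reactant end of the path and reaches a C2-H2 distance of 2.04 Å at the transition state. The two bonds that build the new chain remain. On the carbon side, the transition state has a C6-C2 distance of 2.14 Å, and the path ends with a C6-C2 distance of 1.53 Å at the product end of the path. On the nitrogen side, the transition state has an N9-N3 distance of 1.91 Å at the transition state, and the path ends with an N9-N3 distance of 1.41 Å at the product end of the path.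

Which partner feeds which? Partner A has the HOMO of partner A at -6.3 eV at B3LYP-D3(BJ)/def2-SVP and the LUMO of partner A at 1.4 eV at B3LYP-D3(BJ)/def2-SVP. Partner B has the HOMO of partner B at -6.5 eV at B3LYP-D3(BJ)/def2-SVP and the LUMO of partner B at -1.4 eV at B3LYP-D3(BJ)/def2-SVP. The gap from the HOMO of partner A to the LUMO of partner B at B3LYP-D3(BJ)/def2-SVP, 4.9 eV, is smaller than the gap from the HOMO of partner B to the LUMO of partner A at B3LYP-D3(BJ)/def2-SVP, 7.9 eV. Charges and bond orders need a definition here: by bond order is meant the Wiberg bond order in the IAO basis, by charge the IAO charge, at B3LYP-D3(BJ)/def2-SVP. Partner A has given up 0.30 e of charge at the transition state, and partner B has taken up 0.30 e of charge at the transition state. On the nitrogen that takes the new bond, the path starts with a charge of -0.25 e on N9 at the reactant end of the path and reaches a charge of -0.39 e on N9 at the transition state. Its new neighbour starts with a charge of -0.41 e on N3 at the reactant end of the path and reaches a charge of -0.33 e on N3 at the transition state. The link between the two nitrogens of partner B shows N9-N7 with a bond order of 1.19.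

How far has each bond come? C2-H2 has made 91% of its change in bond order, and N7-H2 has made 90% of its change in bond order. C6-N3 has made 54% of its change in bond order, and N9-N3 has made 50% of its change in bond order. C6-C2 has made 34% of its change in bond order. That bond is less far along than the forecaster expected in guessing that the new bonds would all be largely present. On average the several forming and breaking bonds stand at 64% of their change in bond order. The blind forecast that the transition state would be late holds: this is a late transition state.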